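`[H]/N=[C:8](/[N:1]=[C:4](\C)N)[NH:5]C`

I start with the ring. Four atoms carry everything that happens here: N5, C8, N1 and C4. In the reactant `[H]/N=[C:8](/[N:1]=[C:4](\C)N)[NH:5]C` three of the ring's sides already exist. N5 is bonded to C8, C8 to N1, and N1 to C4. The fourth side, between N5 and C4, is open.

Now the groups. N5 is the methylamino nitrogen, with one methyl group and one hydrogen. C8 also holds an imine nitrogen outside the ring. C4 holds a methyl group and an amino group, and it is drawn with a double bond to N1.

Then the product, `C[C:4](N)([N:1]=[C:8]=N)[NH:5]C`. Here N5 sits on C4, and C4 has four single bonds. C8 has only two neighbours left, N1 and the outer nitrogen, each drawn with a double bond.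

I write down the bond changes. N5-C4 forms. N5-C8 breaks. C4-N1 drops to a single bond. C8-N1 rises to a double bond. The methylamino group moves from one carbon to the other across N1, and the ring of four atoms is the shape of the transition state.

What is open? Where on the path does the transition state lie? How high is it? And which of the two bonds at N5 changes ahead of the other?

I need conventions for what comes next. For the energies, barriers are counted from the minimum at the reactant end of the path; unless something else is named they are given in electronic energy, in the gas phase, at B3LYP-D3(BJ)/def2-SVP. For the bonds, charges are IAO charges and bond orders are Wiberg bond orders in the IAO basis.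

I walk the path from the reactant end. My eye stays on N5 and its two carbon partners. The calculation gives a point near the start of the stretch: 24% into the stretch of the path in which the bonds change, the electronic energy at B3LYP-D3(BJ)/def2-SVP in the gas phase stands at 33.5 kcal/mol above the minimum at the reactant end of the path; N5-C4 is 2.36 Å long (bond order 0.06), N5-C8 is 1.47 Å long (0.96).

Next I look for the top of the profile, again with the two distances from N5 in view. The calculation places it here: 63% into that stretch the energy stands at 49.7 kcal/mol; N5-C4 is 1.74 Å long (bond order 0.62), N5-C8 is 1.57 Å long (0.78).

That settles the position question, and I commit to it. The height of this point is the step's barrier, and the calculation gives a barrier of 49.7 kcal/mol in electronic energy above the minimum at the reactant end of the path at B3LYP-D3(BJ)/def2-SVP in the gas phase. On the same geometries a second method gives a barrier of 46.3 kcal/mol in electronic energy above the minimum at the reactant end of the path at ωB97M-V/def2-TZVP//B3LYP-D3(BJ)/def2-SVP in the gas phase.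

One question is left, the sequence of the two bonds at N5. By the calculated bond orders, along the path N5-C8 lags behind N5-C4.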